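`c1ccc(S[C:5]([CH:8]=[CH2:9])=[CH2:7])cc1.FC[CH:4]=[O:6]`

A phenylthio group is attached to C5, the internal diene carbon bonded to both C7 and C8. On the other partner, C4 is the aldehyde carbon, double-bonded to O6 and carrying a fluoromethyl group. The reaction as drawn is `c1ccc(S[C:5]([CH:8]=[CH2:9])=[CH2:7])cc1.FC[CH:4]=[O:6]>>FC[C@@H:4]1[CH2:9][CH:8]=[C:5](Sc2ccccc2)[CH2:7][O:6]1`. C9-C4 forms and C7-O6 forms, which closes a six-membered ring containing O6. In the drawn product, C8-C5 rises to a double bond, while C9-C8, C5-C7 and C4-O6 each drop to a single bond. As drawn, from left to right, this step is a hetero-Diels-Alder reaction of a diene with a heterodienophile.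

The forecaster reasoned that the phenylthio group would enrich C7 and that the fluoromethyl group would make C4 the electrophilic end of the carbonyl. Joining C4 to C9 would then pair the two ends in the less favourable way, and the barrier should be raised by that mismatch. The forecaster expected that both partners would have to distort and that the strong carbonyl pi bond would add to the cost. The forecaster reasoned that trading three pi bonds for two sigma bonds and a new pi bond should release energy. It reasoned that the strong carbonyl pi bond should keep the gain below that of an all-carbon cycloaddition.

Here the level is ωB97M-V/def2-TZVP//B3LYP-D3(BJ)/def2-SVP in the gas phase, energies are told in electronic energy and a barrier is measured from the separated molecules, save where something else is named. The calculation gives a 21.9 kcal/mol barrier in electronic energy above the separated molecules at ωB97M-V/def2-TZVP//B3LYP-D3(BJ)/def2-SVP in the gas phase. The blind forecast of 25.0 kcal/mol for the barrier in electronic energy above the separated molecules at ωB97M-V/def2-TZVP//B3LYP-D3(BJ)/def2-SVP in the gas phase came out 3.1 kcal/mol too high.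

The saddle point stays where it is when the zero moves. Counting from the complex that the two partners form yields a 24.8 kcal/mol barrier in electronic energy above the complex of the two partners at ωB97M-V/def2-TZVP//B3LYP-D3(BJ)/def2-SVP in the gas phase. Between the two zeros, counted from the complex of the two partners the barrier in electronic energy at B3LYP-D3(BJ)/def2-SVP in the gas phase is 5.6 kcal/mol higher than counted from the separated molecules. The depth of the complex is no sharp number here: in a double-zeta basis close partners borrow each other's basis functions, and that lowers both the complex and the transition state by a few kcal/mol against the separated molecules.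

The next thing to vary is the level of theory. With the saddle point and the minima on both sides kept as optimised at B3LYP-D3(BJ)/def2-SVP, the barrier in electronic energy above the separated molecules in the gas phase comes to 14.4 kcal/mol at B3LYP-D3(BJ)/def2-SVP, 21.4 kcal/mol at B3LYP/6-31G(d), 13.0 kcal/mol at PBE0-D3(BJ)/def2-SVP, 21.0 kcal/mol at ωB97X-D/6-311+G(d,p) and 21.9 kcal/mol at ωB97M-V/def2-TZVP. Against the level of the geometries, the shifts can be read one at a time. In the first case, from B3LYP-D3(BJ)/def2-SVP to B3LYP/6-31G(d)//B3LYP-D3(BJ)/def2-SVP the barrier, counted from the separated molecules, rises by 7.0 kcal/mol; both barriers are in electronic energy in the gas phase. In the second, from B3LYP-D3(BJ)/def2-SVP to PBE0-D3(BJ)/def2-SVP//B3LYP-D3(BJ)/def2-SVP the barrier, counted from the separated molecules, falls by 1.4 kcal/mol; both barriers are in electronic energy in the gas phase. In the third, from B3LYP-D3(BJ)/def2-SVP to ωB97X-D/6-311+G(d,p)//B3LYP-D3(BJ)/def2-SVP the barrier, counted from the separated molecules, rises by 6.6 kcal/mol; both barriers are in electronic energy in the gas phase.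

Continuum solvent models come last. With the first of them, going from the gas phase to a conductor-like polarizable continuum model of acetonitrile at B3LYP-D3(BJ)/def2-SVP, in electronic energy, raises the barrier, counted from the separated molecules, by 1.9 kcal/mol. With the second, going from the gas phase to the SMD (solvation model based on density) continuum model of acetonitrile at B3LYP-D3(BJ)/def2-SVP, in electronic energy, raises the barrier, counted from the separated molecules, by 1.3 kcal/mol. With the third, going from the gas phase to the SMD (solvation model based on density) continuum model of toluene at B3LYP-D3(BJ)/def2-SVP, in electronic energy, moves the barrier, counted from the separated molecules, by 0.7 kcal/mol: the two values count as about the same.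

The step leads to the ring `FC[C@@H]1CC=C(Sc2ccccc2)CO1`. It ends with a reaction energy that comes to -30.9 kcal/mol in electronic energy between the separate, relaxed molecules of the two sides at ωB97M-V/def2-TZVP//B3LYP-D3(BJ)/def2-SVP in the gas phase. The blind forecast of -24.0 kcal/mol for the reaction energy in electronic energy between the separate, relaxed molecules of the two sides at ωB97M-V/def2-TZVP//B3LYP-D3(BJ)/def2-SVP in the gas phase came out 6.9 kcal/mol too high. The path shows a reaction energy that comes to -25.3 kcal/mol in electronic energy between the minima at the two ends of the path at ωB97M-V/def2-TZVP//B3LYP-D3(BJ)/def2-SVP in the gas phase. The geometry level shows a reaction energy that comes to -23.6 kcal/mol in electronic energy between the minima at the two ends of the path at B3LYP-D3(BJ)/def2-SVP in the gas phase.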